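Question: what does the step `C[N:8]=[N+:5]=[N-:7].C[C:9]#[C:4]c1cccnc1>>C[n:8]1[n:5][n:7][c:4](-c2cccnc2)[c:9]1C` build from its two molecules, and where does it stand in its class?

Answer: a methyl group sits on N8 of the azide `C[N:8]=[N+:5]=[N-:7]`. In the alkyne `C[C:9]#[C:4]c1cccnc1`, a methyl group sits on C9 and a pyridine ring sits on C4, bonded through the ring carbon next but one to the ring nitrogen. As drawn, from left to right, this step is a 1,3-dipolar cycloaddition of an azide to an alkyne. The azide is an open chain of three nitrogens, N8, N5 and N7, with a formal positive charge on N5 and a formal negative charge on N7. The alkyne has its triple bond between C9 and C4. The product `C[c:9]1[c:4](-c2cccnc2)[n:7][n:5][n:8]1C` is one neutral molecule, a triazole, whose five-membered ring consists of N8, N5, N7, C4 and C9. N8-C9 and N7-C4 are the two new bonds, and they close this ring. The atom pairs N8-N5, N5-N7 and C9-C4 remain joined as ring bonds of the product, and N5 and N7 carry no formal charge there. The methyl groups on N8 and C9 now stand on adjacent ring atoms, while N5 and N7 carry no group.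

The geometries come from B3LYP-D3(BJ)/def2-SVP and stay the same at both levels; reaction energies are differences between the separate, relaxed molecules of the two sides; electronic energies in the gas phase are used throughout. This step's reaction energy is -70.9 kcal/mol at M06-2X/def2-TZVP and -74.7 kcal/mol at ωB97M-V/def2-TZVP: a shift of -3.8 kcal/mol. In this class, with 427 steps counted, the shift has a median of -3.5 kcal/mol, eight of ten from -4.5 kcal/mol to -3.1 kcal/mol; this step is among those counted and lies inside that span. With a further step of this class in hand, the estimate of the reaction energy at ωB97M-V/def2-TZVP is the value at M06-2X/def2-TZVP less 3.5 kcal/mol, give or take 1.0 kcal/mol, as far as that span reaches from the median; such a margin covers the move from one level to the other and says nothing of the error left at the second. On this step: -70.9 kcal/mol less 3.5 kcal/mol gives -74.4 kcal/mol, against -74.7 kcal/mol at ωB97M-V/def2-TZVP; the difference, 0.3 kcal/mol, is inside the margin.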